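Read as drawn, the reaction is `C[C:5](C)=[S+:9][O-:6].c1cncc(C[C:7]#[CH:8])c1>>C[C:5]1(C)[S:9][O:6][CH:8]=[C:7]1Cc1cccnc1`. As drawn, from left to right, this step is a 1,3-dipolar cycloaddition of a sulfine (a thiocarbonyl oxide) to an alkyne.

Two methyl groups sit on C5 of the sulfine, the carbon doubly bonded to S9. S9 carries a formal positive charge, and O6, attached to it, carries a formal negative charge. On the alkyne, C8 is the terminal carbon and bears one hydrogen, while C7 bears a methylene group that links it to a pyridine ring; one ring carbon separates the point of attachment from the ring nitrogen. The product side holds one neutral molecule, with a ring of five atoms joined in the sequence C5, C7, C8, O6, S9 and back to C5. C5-C7 forms between the sulfine carbon and the internal alkyne carbon, and O6-C8 forms between the oxygen and the terminal carbon. No bond is drawn as lost outright: C5-S9 drops to a single bond, and C7-C8 drops to a double bond. The two methyl groups and the methylene group now stand on neighbouring ring atoms, C5 and C7, and the hydrogen of C8 stands on the ring carbon bonded to O6.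

The energies are electronic, in the gas phase; by reaction energy is meant the difference between the separate, relaxed molecules of the two sides; the two levels differ in how the energy is computed, not in the structures: the geometries are those of B3LYP-D3(BJ)/def2-SVP. For this step the calculation gives a reaction energy of -59.3 kcal/mol at B3LYP-D3(BJ)/def2-SVP and of -40.8 kcal/mol at B3LYP-D3(BJ)/def2-TZVP, a shift of +18.5 kcal/mol. Within the class, over 679 counted steps, shifts run from +17.7 kcal/mol to +20.7 kcal/mol in eight cases of ten, with a median of +19.0 kcal/mol; among those counted, this step lies inside that span. With a further step of this class in hand, the estimate of the reaction energy at B3LYP-D3(BJ)/def2-TZVP is the value at B3LYP-D3(BJ)/def2-SVP plus 19.0 kcal/mol, give or take 1.7 kcal/mol, as far as that span reaches from the median; it is the shift's spread that the margin measures: how near either level comes to the true value is another matter. Worked on this step, -59.3 kcal/mol plus 19.0 kcal/mol makes -40.3 kcal/mol; at B3LYP-D3(BJ)/def2-TZVP the calculation gives -40.8 kcal/mol, 0.5 kcal/mol away, inside the margin.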